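The trifluoromethyl member: `CC(=O)[CH2:6][C@H:4](C(F)(F)F)[O:8][C:9](C)=[O:1]>>CC(=O)/[CH:6]=[CH:4]/C(F)(F)F.C[C:9](=[O:8])[OH:1]`

The phenyl member: `CC(=O)[CH2:6][C@H:4](c1ccccc1)[O:8][C:9](C)=[O:1]>>CC(=O)/[CH:6]=[CH:4]/c1ccccc1.C[C:9](=[O:8])[OH:1]`

The two reactions drawn here belong to one class: read from left to right, each is an ester pyrolysis (syn elimination of an acid from a carboxylic or carbonic ester).

The single change between the two structures is the group on C4: a trifluoromethyl group in the trifluoromethyl member, a phenyl ring in the phenyl member. Everything else in the drawings is identical. Each reactant is an acetate ester of a secondary alcohol that also carries a methyl ketone. C4 holds one hydrogen, the changed group, the ester oxygen O8, and C6. C6 is a methylene carbon between C4 and the ketone carbonyl, and H6 is one of its two hydrogens. O8 is joined to the acetyl carbon C9, whose carbonyl oxygen is O1.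

Now the bonds, for both members at once. H6-O1 forms. H6-C6 breaks, and C4-O8 breaks. C6-C4 rises to a double bond, O8-C9 rises to a double bond, and C9-O1 drops to a single bond. The reacting atoms form a ring of six atoms: H6, O1, C9, O8, C4 and C6. The changed group is bonded directly to C4, a reacting atom that loses its bond to O8.

Each member gives two products. One is acetic acid, the same molecule from both, with the former H6 now on O1. The other is an enone that keeps the ketone on C6 and the changed group on C4, drawn trans across the double bond.

For either member a barrier is the height above the reactant at its lowest located minimum; no lower barrier is named where the two lie within 1.0 kcal/mol; no structure is optimised anew for the other kind of energy: geometries and harmonic frequencies are those of B3LYP-D3(BJ)/def2-SVP; the numbers compared are barriers at B3LYP-D3(BJ)/def2-SVP in the gas phase; a free energy here means 298.15 K and an ideal gas at 1 atm for every molecule.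

For the trifluoromethyl member the barrier in electronic energy is 39.7 kcal/mol, for the phenyl member it is 35.4 kcal/mol; the phenyl member's is the lower by 4.3 kcal/mol.

In free energy one finds a barrier of 36.5 kcal/mol for the trifluoromethyl member and of 29.6 kcal/mol for the phenyl member: the phenyl member has the lower barrier, by 6.9 kcal/mol.

Between electronic energy and free energy the two barriers move by -3.2 kcal/mol (the trifluoromethyl member) and -5.8 kcal/mol (the phenyl member); taken as the phenyl member's barrier less the trifluoromethyl member's, the gap is -4.3 kcal/mol in electronic energy and -6.9 kcal/mol in free energy, a move of 2.6 kcal/mol.

Among 195 counted pairs that 216 reactions of the class form, a barrier's move has a median size of 4.7 kcal/mol, a gap's move one of 0.5 kcal/mol, and eight of ten gaps move by no more than 1.1 kcal/mol; counted over the 136 pairs whose gap is called in electronic energy: the same order in free energy in 125, the other order in none, too close to call in 11; the count takes in this pair too.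

Should a further pair of this class come up, the gap in electronic energy stands for the gap in free energy, give or take 1.1 kcal/mol in eight cases of ten; against a gap's 0.5 kcal/mol, a barrier's own median move is 4.7 kcal/mol: twice as much or more; what is counted is what the change of the kind of energy does to a pair's gap, not the error of the harmonic treatment.

This pair's own move of the gap, 2.6 kcal/mol, lies beyond the 1.1 kcal/mol that covers eight cases of ten; the pair's order holds: the phenyl member has the lower barrier in electronic energy and in free energy.

How often such an estimate holds was counted on some computed cases of the class; for further cases it may hold less often.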